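Start with what sits where in `O=[S:1]1(=O)[CH2:2][CH:3]=[CH:7][C@H:8]1Cl`. It is a ring of five atoms: S1, C2, C3, C7 and C8. S1 is the sulfur and carries two doubly bonded oxygens, making it a sulfonyl group inside the ring. On one side of S1 lies C2, a plain methylene with two hydrogens. On the other side lies C8, which carries one hydrogen and one chlorine and is drawn as a stereocentre. Between these two carbons stand C3 and C7, joined by the ring's one carbon-carbon double bond, each with a single hydrogen. The chlorine is the one substituent on a ring carbon.

The whole step as drawn: `O=[S:1]1(=O)[CH2:2][CH:3]=[CH:7][C@H:8]1Cl>>O=[S:1]=O.Cl/[CH:8]=[CH:7]\[CH:3]=[CH2:2]`.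

As drawn, from left to right, this step is a cheletropic loss of sulfur dioxide from a 3-sulfolene to a diene.

Two bonds break, C2-S1 and C8-S1, and these are the two bonds that hold the sulfur in the ring. S1 departs with both of its oxygens as `O=S=O`. No bond forms between atoms that were apart in the reactant: the four carbons stay linked as an open chain, in the order C2, C3, C7, C8. Along that chain the double bonds shift. C2-C3 rises to a double bond, C7-C8 rises to a double bond, and C3-C7 drops to a single bond. The new molecule is `[CH2:2]=[CH:3]/[CH:7]=[CH:8]\Cl`, with C2 as a bare methylene end and C8 still bearing its chlorine and one hydrogen. The stereocentre at C8 is gone, and the chlorine is drawn on the same side of the new C7-C8 double bond as C3.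

The geometries come from B3LYP-D3(BJ)/def2-SVP; the barriers, electronic energies in the gas phase, count from the reactant at its lowest located minimum.

The barrier of this step: 32.4 kcal/mol at M06-2X/def2-TZVP; 35.0 kcal/mol at ωB97M-V/def2-TZVP; the move, +2.6 kcal/mol.

The class's own record, 477 steps computed alike: a median move of +2.1 kcal/mol, eight of ten from +1.7 kcal/mol to +2.7 kcal/mol: this step lies inside that span.

The barrier at M06-2X/def2-TZVP with the class's median added came within 0.6 kcal/mol of the barrier at ωB97M-V/def2-TZVP in eight of ten or more of these steps: allow for as much on a next step of the class.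

Held against this step: the sum, 34.5 kcal/mol, lies 0.5 kcal/mol from the barrier at ωB97M-V/def2-TZVP, 35.0 kcal/mol: inside the allowance.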